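`C[N:1]=[C:3]=[N:10]C1OCCO1.C[C:8](=[O:9])[OH:6]`

Start with the bonds to be made and broken: look for N1-H6, C3-O9 and O6-H6 in this reaction, `C[N:1]=[C:3]=[N:10]C1OCCO1.C[C:8](=[O:9])[OH:6]>>C[NH:1]/[C:3](=[N:10]/C1OCCO1)[O:9][C:8](C)=[O:6]`. The step drawn here, read from left to right, is an addition of a carboxylic acid to a carbodiimide over a ring of six, giving the O-acylisourea. What are the two molecules on the left? One is the carbodiimide, with N1 and N10 each double-bonded to C3. N1 carries a methyl group. N10 carries a saturated ring, bound through the carbon between the ring's two oxygens. That ring has five members: two oxygens and three carbons. The other molecule is acetic acid: C8 carries a methyl group, a double bond to O9 and a single bond to O6, and O6 carries H6. And on the right? You find one molecule, made from both. N1-H6 forms: H6 passes from O6 to N1, and O6-H6 breaks. C3-O9 forms, a new bond from the acid's carbonyl oxygen to the carbodiimide's carbon. N1-C3 drops to a single bond, and N1 now carries its methyl group, the former H6 and C3. O9-C8 drops to a single bond, and C8-O6 rises to a double bond. What does C3 carry now? It carries N1, O9 and a double bond to N10. Each reaction energy is taken between the separate, relaxed molecules of the two sides; both levels are run on one set of geometries, from B3LYP-D3(BJ)/def2-SVP; the energies are electronic, in the gas phase. For this step the calculation gives a reaction energy of -16.5 kcal/mol at B3LYP/def2-SVP and of -23.3 kcal/mol at B3LYP-D3(BJ)/def2-SVP; the shift is -6.8 kcal/mol. Within the class, over 49 counted steps, the same change of level shifts the reaction energy by -5.4 kcal/mol in the median, by -6.6 kcal/mol to -4.8 kcal/mol in eight of ten; among those counted, this step lies under that span. With a further step of this class in hand, take 5.4 kcal/mol off the value at B3LYP/def2-SVP, and the result estimates its reaction energy at B3LYP-D3(BJ)/def2-SVP, with a margin of 1.2 kcal/mol, as far as that span reaches from the median; that margin is on the change of level alone. Applied to this step, the rule turns -16.5 kcal/mol into -21.9 kcal/mol (less 5.4 kcal/mol); the calculation at B3LYP-D3(BJ)/def2-SVP has -23.3 kcal/mol; 1.4 kcal/mol apart, outside the margin.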